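I start with what the forecaster could see: the structures, the bonds that change, the level and the medium. It saw no number of the calculation.

I write the step down: `C[Se@:1](=[O:7])[C@:5]1(C#N)CCCCC[CH2:8]1>>C[Se:1][OH:7].N#C[C:5]1=[CH:8]CCCCC1`. The step drawn here, read from left to right, is a selenoxide syn elimination.

I read the left side. Se1 carries a methyl group and O7. Se1 also sits on C5. C5 carries the cyano group and belongs to a seven-membered ring. C8 is the ring neighbour of C5, and C8 holds H8. I read the right side. The former H8 now sits on O7, and the selenium fragment has left the ring. One bond forms and two break: H8-O7 forms, H8-C8 breaks and C5-Se1 breaks. C8-C5 rises to a double bond. Se1-O7 drops to a single bond. Se1, O7, H8, C8 and C5 are the reacting atoms, and they form a ring of five atoms at the transition state.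

Now the forecaster's reasoning, which I keep short. The forecaster reasoned that the oxygen on selenium would act as a strong base within the molecule. It thought the seven-membered ring flexible enough to let H8 line up with O7. The forecaster argued that the cyano group would conjugate with the forming alkene. The forecaster concluded that the step should be easy. It guessed a figure for the barrier. The forecaster pictured the hydrogen transfer as roughly midway. It expected H8-C8 to be clearly stretched and H8-O7 to be long but clearly formed. It guessed a length for each of these two bonds. It concluded that the transition state would be central.

I turn to the calculation and take the height of the step. Here the level is ωB97M-V/def2-TZVP//B3LYP-D3(BJ)/def2-SVP in the gas phase, energies are told in electronic energy with zero-point energy and a barrier is measured from the minimum at the reactant end of the path, save where something else is named. The calculation arrives at a barrier of 18.0 kcal/mol at ωB97M-V/def2-TZVP//B3LYP-D3(BJ)/def2-SVP in the gas phase, in electronic energy with zero-point energy, above the minimum at the reactant end of the path. The blind forecast of 20.0 kcal/mol for the barrier in electronic energy with zero-point energy above the minimum at the reactant end of the path at ωB97M-V/def2-TZVP//B3LYP-D3(BJ)/def2-SVP in the gas phase was 2.0 kcal/mol too high, which counts as a hit. The whole step comes with a reaction energy of -8.7 kcal/mol at ωB97M-V/def2-TZVP//B3LYP-D3(BJ)/def2-SVP in the gas phase, in electronic energy with zero-point energy, between the minima at the two ends of the path.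

Next I go to the geometry. I begin on the carbon side of the hydrogen, with H8-C8 at 1.10 Å at the reactant end of the path and then H8-C8 at 1.27 Å at the transition state. The forecast of 1.35 Å for H8-C8 was 0.08 Å too long, which counts as a hit. The oxygen side comes next, and the optimised structure has H8-O7 at 1.35 Å. The forecast of 1.30 Å for H8-O7 was 0.05 Å too short, which counts as a hit. The bond to selenium shows C5-Se1 at 2.10 Å at the reactant end of the path and then C5-Se1 at 2.61 Å at the transition state.

Lengths give me the stretch, and I want the progress of each bond. Bond orders are Wiberg bond orders in the IAO basis and charges are IAO charges, at B3LYP-D3(BJ)/def2-SVP. Around the hydrogen I find a bond order of 0.35 for H8-O7 at the transition state and a bond order of 0.54 for H8-C8. The heavy atoms add a bond order of 0.35 for C5-Se1, a bond order of 1.24 for C8-C5 and a bond order of 1.12 for Se1-O7. The bond order of H8-C8 at the transition state, 0.54, is larger than that of C5-Se1, 0.35.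

I check the charges next. For selenium I read Se1 with a charge of 1.07 e at the reactant end of the path and then Se1 with a charge of 0.72 e at the transition state. For oxygen I read O7 with a charge of -0.84 e at the reactant end of the path and then O7 with a charge of -0.70 e at the transition state.

How far has each bond come? On the oxygen side, H8-O7 stands at 39% of its change in bond order. On the carbon side, H8-C8 stands at 42% of its change in bond order. For the bond to selenium, C5-Se1 stands at 52% of its change in bond order. On average the three forming and breaking bonds stand at 44% of their change in bond order, with a synchronicity of 0.91 at the transition state. H8-C8 and H8-O7 are about equally far along at the transition state, and along the path H8-C8 and H8-O7 change together. The path has a single stage.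

Where does the transition state stand on the path? The blind forecast that the transition state would be central holds: the transition state is central.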